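At the reactant end of the path there are two molecules, and every bond is still as drawn. I read this the way I read any scheme, starting from the drawing. On one side sits `COC(=O)C[N+:3](=[CH2:6])[O-:1]`, where N3 carries O1, the methylene end C6 and a side chain that ends in the ester group. On the other side sits `C[C:4](C(F)(F)F)=[CH2:2]`, where C4 carries a methyl group and the trifluoromethyl group, and C2 is the methylene end of the double bond. The whole reaction as drawn is `COC(=O)C[N+:3](=[CH2:6])[O-:1].C[C:4](C(F)(F)F)=[CH2:2]>>COC(=O)C[N:3]1[CH2:6][C@:4](C)(C(F)(F)F)[CH2:2][O:1]1`. As drawn, from left to right, this step is a 1,3-dipolar cycloaddition of a nitrone to an alkene.

Two bonds form: C6-C4 and O1-C2. C6-N3 drops to a single bond. C4-C2 drops to a single bond. The product `COC(=O)C[N:3]1[CH2:6][C@:4](C)(C(F)(F)F)[CH2:2][O:1]1` is a ring of five atoms. In it, C4 is a ring carbon that holds on to the methyl group and the trifluoromethyl group, C2 is bound to O1, and N3 keeps its side chain with the ester group. What I want from the calculation is how the new ring gets made: where the top of the climb lies, how high it is, and how the two new bonds share the work. In the calculation the path runs through an endo transition state, and the reacting atoms form a ring of five there. Endo and exo go by the alkene's methyl group here, and not by its trifluoromethyl group.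

What follows is electronic energy at B3LYP-D3(BJ)/def2-SVP in the gas phase, with each barrier counted from the complex of the two partners, wherever nothing else is named. The bond orders are of Wiberg's kind, in the IAO basis. The atoms to watch on the way up are C6 and C4, along with O1 and C2. Once 26% of the stretch of the path in which the bonds change lies behind, the electronic energy at B3LYP-D3(BJ)/def2-SVP in the gas phase has come to 8.5 kcal/mol above the complex of the two partners; C6-C4 measures 2.51 Å (bond order 0.13), O1-C2 measures 2.30 Å (0.16).

Where does the transition state lie? The transition state lies at 50% of the stretch of the path in which the bonds change. How high does it stand? The climb to it comes out as a 12.6 kcal/mol barrier at B3LYP-D3(BJ)/def2-SVP in the gas phase, in electronic energy, above the complex of the two partners. Beside that stands a 15.3 kcal/mol barrier at ωB97M-V/def2-TZVP//B3LYP-D3(BJ)/def2-SVP in the gas phase, in electronic energy, above the complex of the two partners. How far have the two forming bonds come there? Early or late is judged here by the bond orders: on average the two forming bonds have come 38% of their way at the transition state (early under 40%, late over 60%), which makes it early; the place on the way, in per cent of the stretch, is a second measure.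

Do C6-C4 and O1-C2 change one after the other, or together? Along the path O1-C2 and C6-C4 change together. Taking each new bond in turn, C6-C4 has made half of its change by 58% of the stretch of the path in which the bonds change, and O1-C2 has made half of its change by 58% of that stretch. The path has a single stage.

Then the atoms to read are C6 and C4 again, along with O1 and C2. Once 98% of the stretch of the path in which the bonds change lies behind, the electronic energy at B3LYP-D3(BJ)/def2-SVP in the gas phase has come to 16.5 kcal/mol below the complex of the two partners; C6-C4 measures 1.65 Å (bond order 0.90), O1-C2 measures 1.54 Å (0.90). From the point at 98% of that stretch the energy has 9.1 kcal/mol yet to fall to the minimum at the product end of the path. The calculation gives a reaction energy of -25.6 kcal/mol at B3LYP-D3(BJ)/def2-SVP in the gas phase, in electronic energy, between the minima at the two ends of the path.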